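Which bonds change in the step `CO[B:3](OC)[C@@H:2]1[CH:6]=[CH:5][CH:7]=[C:1]1c1ccco1>>CO[B:3](OC)[C@H:6]1[CH:2]=[C:1](c2ccco2)[CH:7]=[CH:5]1`, and how high is its barrier? The bond B3-C6 has to be made and the bond B3-C2 has to be broken. The step drawn here, read from left to right, is a [1,5]-sigmatropic shift of a boryl group around a cyclopentadiene ring. In the reactant, the five-membered carbon ring runs C2, C6, C5, C7, C1 and back to C2, with C6-C5 and C7-C1 drawn as double bonds and C2-C1 and C5-C7 drawn as single bonds. C2 is the saturated ring carbon: it carries one hydrogen and the boron atom B3. B3 carries two methoxy groups, each bound through its oxygen, and has C2 as its third neighbour. C1 is bonded to C2, has no hydrogen, and carries a furan ring, joined through the furan carbon beside the furan oxygen. C6, C5 and C7 carry one hydrogen each. C2 and C6 are ring neighbours, so the new bond to boron ends one atom along the ring from the old one. As B3-C6 forms and B3-C2 breaks, C6-C5 drops to a single bond and C7-C1 drops to a single bond, while C2-C1 rises to a double bond and C5-C7 rises to a double bond. In the product, the saturated ring carbon is C6, which bears B3 and one hydrogen, and C2 bears one hydrogen as its sole substituent. The boron-bearing carbon of the reactant is bonded to C1; in the product, C2 stands between the boron-bearing carbon and C1. Gas phase, electronic energies, barriers from the reactant at its lowest located minimum; the geometries come from B3LYP-D3(BJ)/def2-SVP. The barrier of this step: 17.7 kcal/mol at B3LYP-D3(BJ)/def2-SVP; 18.5 kcal/mol at B3LYP-D3(BJ)/def2-TZVP; the move, +0.8 kcal/mol. Eight of ten of the 61 steps of its class computed alike show a move between +0.3 kcal/mol and +1.1 kcal/mol, with a median of +0.7 kcal/mol: this step lies inside that span. Take the barrier at B3LYP-D3(BJ)/def2-SVP of a next step computed alike and add the median of its class; the barrier at B3LYP-D3(BJ)/def2-TZVP should lie within 0.4 kcal/mol of that: in the class itself that held for eight of ten or more of the steps. Taken as it is, this step's barrier at B3LYP-D3(BJ)/def2-SVP misses the one at B3LYP-D3(BJ)/def2-TZVP by 0.8 kcal/mol; adding the median gives 18.4 kcal/mol and leaves 0.1 kcal/mol: within the allowance. None of the 61 steps counted is this step.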